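The question is which bonds change in the step drawn next and how high its barrier stands. The reactant `COC(=O)C[C:7](=[CH2:8])[CH2:3][O:5][C:1](OC)=[S:6]` carries a methoxy group and a doubly bonded S6 on C1, and O5 joins C1 to the methylene carbon C3. C3 stands on C7, which also bears the methylene end C8 by a double bond and a side chain of one methylene group ending in a methyl ester. The product `COC(=O)C[C:7]([CH2:8][S:6][C:1](OC)=[O:5])=[CH2:3]` has a carbonyl group on C1, flanked by S6 and the methoxy group, and a methylene end C3 on C7. As drawn, from left to right, this step is a [3,3] rearrangement of an O-allylic thiono compound to the S-allylic thiolo compound, drawn as one step. The bond S6-C8 forms and O5-C3 breaks. C1-O5 rises to a double bond and S6-C1 drops to a single bond, while C3-C7 rises to a double bond and C7-C8 drops to a single bond. At the saddle point the reacting atoms form a ring of six atoms, with the shape of a chair. As its zero a barrier has the reactant at its lowest located minimum; the geometries are those optimised in the gas phase, and a solvent model enters by single-point energies on them; every barrier here is an electronic energy at B3LYP-D3(BJ)/def2-SVP. This step's barrier stands at 27.0 kcal/mol in the gas phase and at 24.8 kcal/mol in a conductor-like polarizable continuum model of acetonitrile: the change of medium shifts the barrier by -2.2 kcal/mol. Among the steps counted for the class, 367 in all, the median of the shifts is -1.6 kcal/mol, and -2.5 kcal/mol to -0.5 kcal/mol is the span of eight in ten; this step is one of the counted; it lies within that span. Should a further step of the class come up, the estimate of the barrier in the conductor-like model of acetonitrile is the value in the gas phase less 1.6 kcal/mol, plus or minus 1.1 kcal/mol, the span's greatest distance from the median; such a margin leaves the continuum model's own error aside; with 1.1 kcal/mol of margin on 1.6 kcal/mol, eight cases of ten share the sign of the shift, while its size runs from -2.5 kcal/mol to -0.5 kcal/mol. Taking this step as the case, 27.0 kcal/mol less 1.6 kcal/mol is 25.4 kcal/mol, and the calculation in the conductor-like model of acetonitrile has 24.8 kcal/mol; the gap, 0.6 kcal/mol, lies inside the margin; without the 1.6 kcal/mol of the rule the gap is 2.2 kcal/mol.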